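I start with what is drawn. The reactant is `O=C1NC[C@H]2CN12`, with labels `O=[C:9]1[NH:6][CH2:8][C@H:1]2C[N:7]12`. C9 is a carbonyl carbon, and it holds two nitrogens, N6 and N7. N6 carries a hydrogen and is bonded to C8, a methylene carbon. C8 is bonded to C1. C1 and N7 share a three-membered ring with one further methylene carbon. The five-membered ring runs C9, N6, C8, C1, N7.

Now the product, `[H]/[N:6]=[CH:8]/[CH2:1]C[N:7]=[C:9]=O`. It is an open chain. N6 and C8 make an imine end. N7 and C9 sit in an isocyanate end. I go through the bonds one by one. C9-N6 breaks. C1-N7 breaks, so both rings open. H8 leaves C8: C8-H8 breaks. H8 arrives at C1: C1-H8 forms. N6-C8 rises to a double bond. C9-N7 rises to a double bond. That makes three bonds that break and one that forms, all in the same step. At the saddle point the reacting atoms form a ring of six atoms.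

The saddle point and the minima on both sides were optimised at B3LYP-D3(BJ)/def2-SVP. The other levels are single points on those geometries. How high is the barrier? How does the number differ between these levels? I need a convention before any energy: barriers are counted from the minimum at the reactant end of the path; unless something else is named they are given in electronic energy, in the gas phase, at B3LYP-D3(BJ)/def2-SVP.

I take the shifts before the barriers. The dispersion term comes up front: at B3LYP-D3(BJ)/def2-SVP, in electronic energy, the D3(BJ) dispersion term moves the barrier, counted from the minimum at the reactant end of the path, by 0.3 kcal/mol, which counts as about the same. Next a level with another functional and another basis set: set against B3LYP-D3(BJ)/def2-SVP, M06-2X/def2-TZVP//B3LYP-D3(BJ)/def2-SVP raises the barrier, counted from the minimum at the reactant end of the path, by 6.1 kcal/mol, both in electronic energy in the gas phase. Then the remaining level: set against B3LYP-D3(BJ)/def2-SVP, ωB97M-V/def2-TZVP//B3LYP-D3(BJ)/def2-SVP raises the barrier, counted from the minimum at the reactant end of the path, by 4.1 kcal/mol, both in electronic energy in the gas phase.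

Now the barriers themselves, in that order of levels. The geometry's own level yields a barrier of 58.6 kcal/mol in electronic energy above the minimum at the reactant end of the path at B3LYP-D3(BJ)/def2-SVP in the gas phase. With the dispersion term left out, I get a barrier of 58.9 kcal/mol in electronic energy above the minimum at the reactant end of the path at B3LYP/def2-SVP//B3LYP-D3(BJ)/def2-SVP in the gas phase. The next single points yield a barrier of 64.7 kcal/mol in electronic energy above the minimum at the reactant end of the path at M06-2X/def2-TZVP//B3LYP-D3(BJ)/def2-SVP in the gas phase. The remaining single points yield a barrier of 62.7 kcal/mol in electronic energy above the minimum at the reactant end of the path at ωB97M-V/def2-TZVP//B3LYP-D3(BJ)/def2-SVP in the gas phase.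

What about the two ends of the path? The geometry's own level has a -8.6 kcal/mol reaction energy in electronic energy between the minima at the two ends of the path at B3LYP-D3(BJ)/def2-SVP in the gas phase. Next I note a -8.9 kcal/mol reaction energy in electronic energy between the minima at the two ends of the path at B3LYP/def2-SVP//B3LYP-D3(BJ)/def2-SVP in the gas phase. Then comes a -3.8 kcal/mol reaction energy in electronic energy between the minima at the two ends of the path at M06-2X/def2-TZVP//B3LYP-D3(BJ)/def2-SVP in the gas phase. I close with a -4.5 kcal/mol reaction energy in electronic energy between the minima at the two ends of the path at ωB97M-V/def2-TZVP//B3LYP-D3(BJ)/def2-SVP in the gas phase.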